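Step notes, starting with the groups at the reacting atoms. The azide `CS(=O)(=O)[N:9]=[N+:3]=[N-:8]` carries a methanesulfonyl group on N9: the sulfur is bonded to N9, to a methyl group and to two oxygens. N3 is the middle nitrogen of the chain, drawn with the formal plus charge. N8 is the far end of the chain, drawn with the formal minus charge and with no group attached. The alkyne `Fc1ccc([C:5]#[CH:4])cc1` has a para-fluorophenyl ring on C5, and C4 carries one hydrogen. The fluorine stands para to the ring carbon bonded to C5. The product side is one molecule, `CS(=O)(=O)[n:9]1[n:3][n:8][c:5](-c2ccc(F)cc2)[cH:4]1`. As drawn, from left to right, this step is a 1,3-dipolar cycloaddition of an azide to an alkyne.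

Two bonds form, N9-C4 and N8-C5, and both run from the azide to the alkyne. No bond breaks as drawn. N9, the nitrogen with the sulfonyl group, is now bonded to C4, the carbon with the hydrogen. N8, the bare end of the chain, is now bonded to C5, the carbon with the aryl ring. The new bonds give N9, C4 and C5 three neighbours each, and N8 two. C4-C5 is drawn as a triple bond in the alkyne and as a ring bond in the product. The product is a triazole, with one new five-membered ring of three nitrogens and two carbons. It is drawn with no formal charges on N3 or N8.

The energies are electronic, in the gas phase; both levels are run on one set of geometries, from B3LYP-D3(BJ)/def2-SVP; each reaction energy is taken between the separate, relaxed molecules of the two sides. This step's reaction energy is -68.4 kcal/mol at B3LYP-D3(BJ)/def2-SVP and -59.1 kcal/mol at B3LYP-D3(BJ)/def2-TZVP: a shift of +9.3 kcal/mol. In this class, with 427 steps counted, the median shift is +8.2 kcal/mol, with eight of ten between +7.1 kcal/mol and +9.3 kcal/mol; among those counted, this step lies at the upper end of that span. For a further step in this class, the estimate of the reaction energy at B3LYP-D3(BJ)/def2-TZVP is the value at B3LYP-D3(BJ)/def2-SVP plus 8.2 kcal/mol, allowing 1.1 kcal/mol, as far as that span reaches from the median; such a margin covers the move from one level to the other and says nothing of the error left at the second. This step by the rule: -68.4 kcal/mol plus 8.2 kcal/mol comes to -60.2 kcal/mol; the value computed at B3LYP-D3(BJ)/def2-TZVP is -59.1 kcal/mol; 1.1 kcal/mol apart, inside the margin.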